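What can be read off the drawing before any energy is known? The trifluoromethyl member is drawn as `FC(F)(F)[C:2]([CH:9]=[C:10]=[O:4])=[O:8].C1C[C:1](=[O:6])C1>>FC(F)(F)[C:2]1=[CH:9][C:10](=[O:4])[O:6][C:1]2(CCC2)[O:8]1`. Its product `[O:4]=[C:10]1[CH:9]=[C:2](C(F)(F)F)[O:8][C:1]2(CCC2)[O:6]1` holds a six-membered ring that shares one carbon with the four-membered ring. C10-O6 forms at the ketene carbon, and O8-C1 forms at the former carbonyl carbon of cyclobutanone. Cyclobutanone is the partner in both members. The phenyl member carries its phenyl group at the same place, as in `[O:4]=[C:10]=[CH:9][C:2](=[O:8])c1ccccc1`. That place is C2, which forms no new bond to another atom. C2 stands next to O8, and C9 lies between C2 and C10.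

What should this swap do to the barrier? The forecaster expected the trifluoromethyl group to withdraw electrons from the chain between O8 and C10 and to make it a stronger acceptor. It reasoned that the phenyl group would donate some electron density into that chain and would stabilize the starting ketene by conjugation. The forecaster concluded that the trifluoromethyl member would have the lower barrier, and it guessed a size for the gap.

Unless something else is named, an energy here is an electronic energy at ωB97M-V/def2-TZVP on geometries from B3LYP-D3(BJ)/def2-SVP in the gas phase, and a barrier is counted from the separated molecules. The blind forecast that the trifluoromethyl member would have the lower barrier holds: the barrier in electronic energy above the separated molecules at ωB97M-V/def2-TZVP//B3LYP-D3(BJ)/def2-SVP in the gas phase for the trifluoromethyl member, 0.5 kcal/mol, is lower than that for the phenyl member, 2.6 kcal/mol. On the margin, the blind forecast of 3.0 kcal/mol for the gap by which the trifluoromethyl member would lie below the other, both barriers taken in electronic energy above the separated molecules at ωB97M-V/def2-TZVP//B3LYP-D3(BJ)/def2-SVP in the gas phase, came out 0.9 kcal/mol too large, which counts as a hit. From one member to the other, the barrier in electronic energy above the separated molecules at ωB97M-V/def2-TZVP//B3LYP-D3(BJ)/def2-SVP in the gas phase of the phenyl member lies 2.1 kcal/mol above that of the trifluoromethyl member.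

What has to be known about the transition states? O8 is bonded to C2, and O8-C1 is the forming bond at that oxygen. In the optimised structures, O8-C1 at the transition state of the phenyl member, 2.23 Å, is shorter than that bond at the transition state of the trifluoromethyl member, 2.27 Å. What about the ketene end? C10-O6 at the transition state of the trifluoromethyl member, 1.84 Å, is shorter than that bond at the transition state of the phenyl member, 1.92 Å. How do the two bonds compare inside each member? C10-O6 at the transition state of the trifluoromethyl member, 1.84 Å, is shorter than O8-C1, 2.27 Å, and O8-C1 at the transition state of the phenyl member, 2.23 Å, is longer than C10-O6, 1.92 Å.

How far has each bond changed, then? Bond orders are Wiberg bond orders in the IAO basis, at B3LYP-D3(BJ)/def2-SVP. At the transition state of the trifluoromethyl member, C10-O6 is further along than O8-C1. Across both forming bonds, the mean share of their change in bond order that the two forming bonds have made at the transition state of the trifluoromethyl member, 26%, and that at the transition state of the phenyl member, 23%, are about the same. The transition state is early in both members. How evenly do the bonds change? The synchronicity at the transition state of the phenyl member, 0.64, is larger than that at the transition state of the trifluoromethyl member, 0.52.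

Where does the step end? The reaction energy in electronic energy between the separate, relaxed molecules of the two sides at ωB97M-V/def2-TZVP//B3LYP-D3(BJ)/def2-SVP in the gas phase for the trifluoromethyl member, -29.1 kcal/mol, and that for the phenyl member, -29.5 kcal/mol, are about the same. What do the barriers look like at the level of the geometries? The barrier in electronic energy above the separated molecules at B3LYP-D3(BJ)/def2-SVP in the gas phase for the trifluoromethyl member, -4.7 kcal/mol, is lower than that for the phenyl member, -2.8 kcal/mol.

Does the C10-O6 distance at the transition state go along with the barrier here?

In this pair the lower barrier in electronic energy above the separated molecules at ωB97M-V/def2-TZVP//B3LYP-D3(BJ)/def2-SVP in the gas phase goes with the shorter C10-O6 distance at the transition state.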